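Student: How high is the barrier when `C[C@H](C#N)CCO` splits into `CC=C=N` and `C=CO`, and how close could a forecast made from the structures alone come?

Tutor: Let us begin with what the forecaster had in front of it. It saw the drawn structures, the list of bonds that change, and the question. It saw nothing of the calculation itself.

Here is the step with its labels: `C[C@H:9]([C:2]#[N:6])[CH2:3][CH2:4]O>>C[CH:9]=[C:2]=[NH:6].O[CH:4]=[CH2:3]`. Reading the drawing, H4 sits on C4, the carbon that also carries the hydroxyl group. C4 is joined to C3, C3 to C9, C9 to the cyano carbon C2, and C2 to N6. When H4 reaches across to N6, these six atoms make a ring. N6-H4 forms, C4-H4 breaks and C9-C3 breaks. C3-C4 rises to a double bond, C9-C2 rises to a double bond, C2-N6 drops from a triple to a double bond, and the molecule falls into two fragments.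

Now the reasoning of the forecast. The forecaster pictured the electrons moving round the six-membered ring in one sweep. The forecaster reasoned that splitting a carbon-carbon single bond with no help from neighbouring groups should be costly. It reasoned that both fragments are the less stable isomers of other compounds, so that the step should cost energy overall. The forecaster held that the cyano nitrogen would be a reluctant taker of hydrogen, and that the linear cyano group would have to bend toward H4. In the forecaster's view the hydroxyl group on C4 could ease the loss of H4 somewhat. From the expected cost overall, the forecaster inferred a saddle point lying toward the products. C9-C3 should therefore be stretched there, and H4 was expected to sit close to N6.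

What does the calculation give? Geometry comes before energy. The carbon-carbon bond starts from a C9-C3 distance of 1.54 Å at the reactant end of the path, and the bond to hydrogen from a C4-H4 distance of 1.11 Å. The saddle point shows 1.22 Å for N6-H4 and 1.48 Å for C4-H4 and 2.28 Å for C9-C3 at the transition state. For the fragment that carries the new bond, the calculation gives an N6-H4 distance of 1.03 Å at the product end of the path.

A word on terms: by bond order is meant the Wiberg bond order in the IAO basis, by charge the IAO charge, at B3LYP-D3(BJ)/def2-SVP. By that measure, on average the three forming and breaking bonds stand at 63% of their change in bond order at the transition state. The calculation also finds that at the transition state, C9-C3 and C4-H4 are about equally far along, and that the path has a single stage.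

Before any energy, the convention: unless something else is named, an energy here is an electronic energy at M06-2X/def2-TZVP on geometries from B3LYP-D3(BJ)/def2-SVP in the gas phase, and a barrier is counted from the minimum at the reactant end of the path. The calculation gives a barrier of 72.6 kcal/mol in electronic energy above the minimum at the reactant end of the path at M06-2X/def2-TZVP//B3LYP-D3(BJ)/def2-SVP in the gas phase. For the whole step it gives a reaction energy of 43.3 kcal/mol in electronic energy between the minima at the two ends of the path at M06-2X/def2-TZVP//B3LYP-D3(BJ)/def2-SVP in the gas phase.

Now the guesses, one at a time. On the energy, the blind forecast of 60.0 kcal/mol for the barrier in electronic energy above the minimum at the reactant end of the path at M06-2X/def2-TZVP//B3LYP-D3(BJ)/def2-SVP in the gas phase came out 12.6 kcal/mol too low. On where the saddle point lies, the blind forecast that the transition state would be late holds: the saddle point is late. On the new bond to nitrogen, the blind forecast of 1.35 Å for N6-H4 at the transition state came out 0.13 Å too long, which counts as a hit. On the carbon-carbon bond, the forecast of 2.15 Å for C9-C3 came out 0.13 Å too short, which counts as a hit.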